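`CS[C:3](=[S:4])[O:9][c:1]1ccccc1-c1ccc(Br)cc1>>CS[C:3]([S:4][c:1]1ccccc1-c1ccc(Br)cc1)=[O:9]`

`COc1cccc[c:1]1[O:9][C:3](SC)=[S:4]>>COc1cccc[c:1]1[S:4][C:3](SC)=[O:9]`

The two reactions shown share their class: either one, taken from left to right as drawn, is a 1,3 shift of an aryl group from oxygen to sulfur in O-aryl thiono compounds.

Both reactions have the same working end: ring carbon C1 of a benzene ring, C3 bearing a methylthio group, and the two atoms O9 and S4. In the 4-bromophenyl member and the methoxy member alike, the left-hand side has C1 bonded to O9, O9 singly bonded to C3, and C3 doubly bonded to S4, which ends the chain. The right-hand side has C1 bonded to S4, S4 singly bonded to C3, and C3 doubly bonded to O9, which now ends the chain. C1-S4 forms and C1-O9 breaks. O9-C3 rises to a double bond, and C3-S4 drops to a single bond.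

The one changed group stands on the ring carbon next to C1. In the 4-bromophenyl member it is a second benzene ring, joined to that neighbouring carbon by a carbon-carbon bond, with a bromine at the ring position opposite the joining carbon. In the methoxy member it is a methoxy group, joined through its oxygen to the same neighbouring carbon. On the left-hand side, the group is next to the carbon that carries O9; on the right-hand side, it is next to the carbon that carries S4.

A difference of 1.0 kcal/mol or less is too close to call; above that, the lower reaction energy is the more negative or less positive one; a reaction energy is, for both members, the difference between the reactant and the product, each at its lowest located minimum, left-hand side subtracted from right-hand side; only the level changes; the reaction energies stay electronic and in the gas phase; the same structures, those optimised at B3LYP-D3(BJ)/def2-SVP, are used at both levels.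

At B3LYP-D3(BJ)/def2-SVP the 4-bromophenyl member shows a reaction energy of -12.8 kcal/mol, the methoxy member one of -14.3 kcal/mol: a difference of 1.5 kcal/mol, and the methoxy member lies lower.

The reaction energies at B3LYP-D3(BJ)/def2-TZVP are -14.8 kcal/mol (the 4-bromophenyl member) and -16.5 kcal/mol (the methoxy member); the difference comes to 1.7 kcal/mol, and the lower value belongs to the methoxy member.

The difference, the methoxy member's reaction energy less the 4-bromophenyl member's, is itself a reaction energy: that of a formal exchange, the methoxy member's reaction run forwards and the 4-bromophenyl member's run backwards.

The shifts from B3LYP-D3(BJ)/def2-SVP to B3LYP-D3(BJ)/def2-TZVP are -2.0 kcal/mol (the 4-bromophenyl member) and -2.2 kcal/mol (the methoxy member); the difference between the two changes by 0.2 kcal/mol, from -1.5 kcal/mol to -1.7 kcal/mol.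

The count for this class covers 160 pairs built from 145 reactions: the median shift of a reaction energy is 2.4 kcal/mol in size, the median change of a difference 0.1 kcal/mol; eight in ten differences change by 0.4 kcal/mol or less; 60 pairs can be ranked at B3LYP-D3(BJ)/def2-SVP, and at B3LYP-D3(BJ)/def2-TZVP the ranking is unchanged in 51, reversed in none and lost, as too close, in 9; this pair is one of the pairs counted for the class.

If a pair is a new one of this class, the difference at B3LYP-D3(BJ)/def2-TZVP can be put equal to the one at B3LYP-D3(BJ)/def2-SVP, a rule that is off by 0.4 kcal/mol or less eight times out of ten; of the 60 ranked pairs the ranking survives in 51; single reaction energies are shifted at least twice as much, 2.4 kcal/mol against 0.1 kcal/mol in the median; whether either level is right in itself, these counts do not say.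

Held against that rule, this pair's difference changes by 0.2 kcal/mol, within the rule's 0.4 kcal/mol; the ranking is the same both times: the methoxy member lies lower at B3LYP-D3(BJ)/def2-SVP and at B3LYP-D3(BJ)/def2-TZVP.

How often such an estimate holds was counted on some computed cases of the class; for further cases it may hold less often.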